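`Fc1c(F)c(F)c([N:6]=[N+:4]=[N-:7])c(F)c1F.C[C:1]([N+](=O)[O-])=[CH2:9]>>C[C@@:1]1([N+](=O)[O-])[N:6](c2c(F)c(F)c(F)c(F)c2F)[N:4]=[N:7][CH2:9]1`

`C[N:6]=[N+:4]=[N-:7].C[C:1]([N+](=O)[O-])=[CH2:9]>>C[N:6]1[N:4]=[N:7][CH2:9][C@:1]1(C)[N+](=O)[O-]`

The two reactions drawn here belong to one class: read from left to right, each is a 1,3-dipolar cycloaddition of an azide to an alkene.

Same partner in both the pentafluorophenyl member and the methyl member: an alkene whose C1 carries a methyl group and a nitro group and whose C9 is a methylene end. Same reacting unit too: an azide, three nitrogens in a row, with N6 bonded to N4 and N4 bonded to N7, a formal plus charge on N4 and a formal minus charge on N7. N6 is the end that carries a substituent; N7 is the bare terminal nitrogen.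

The bond changes are the same in both. Two new bonds form, N6-C1 and N7-C9, so the two ends of the azide close onto the two alkene carbons. N6-N4 drops to a single bond, and C1-C9 drops to a single bond. No atom is lost: each product holds all the atoms of its two partners.

The one change is the group on N6. In the pentafluorophenyl member it is a benzene ring with fluorine on five of its carbons, bonded to N6 through the sixth; in the methyl member it is a methyl group. Either way, the group sits directly on a reacting atom: N6 is one end of a new bond.

Each product is a five-membered ring running N6, N4, N7, C9, C1 and back to N6, with a double bond between N4 and N7. In the ring, C1 holds the methyl and nitro groups, C9 is a methylene, and N6 holds the varied group.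

No structure is optimised anew for either level: the geometries are those of B3LYP-D3(BJ)/def2-SVP; for either member a barrier is the height above the separated molecules; the barriers are told in electronic energy, in the gas phase; which barrier is the lower is said only for gaps over 1.0 kcal/mol.

The barriers at B3LYP/def2-SVP are 18.2 kcal/mol for the pentafluorophenyl member and 17.8 kcal/mol for the methyl member; at 0.4 kcal/mol apart the two are too close to call.

The pentafluorophenyl member comes to a barrier of 8.3 kcal/mol at B3LYP-D3(BJ)/def2-SVP, the methyl member to one of 10.3 kcal/mol: the two lie 2.0 kcal/mol apart, and the pentafluorophenyl member has the lower barrier.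

The barriers move by -9.9 kcal/mol for the pentafluorophenyl member and by -7.5 kcal/mol for the methyl member between B3LYP/def2-SVP and B3LYP-D3(BJ)/def2-SVP: the gap (the methyl member's barrier less the pentafluorophenyl member's) goes from -0.4 kcal/mol to +2.0 kcal/mol and so moves by 2.4 kcal/mol.

For the 490 pairs counted in this class, which 505 reactions make up, barriers move by 7.5 kcal/mol in the median, gaps by 0.6 kcal/mol, each taken without its sign; in eight of ten pairs the gap moves by 1.3 kcal/mol at most; where the gap is called at B3LYP/def2-SVP, in 267 pairs, the order holds at B3LYP-D3(BJ)/def2-SVP in 218, turns in 1 and is too close to call in 48; this pair is among those counted.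

Where a further pair of the class comes in, what the gap is at B3LYP/def2-SVP serves as the estimate at B3LYP-D3(BJ)/def2-SVP, and 1.3 kcal/mol is what eight of ten keep within; a single barrier is another matter: its median move, 7.5 kcal/mol, is at least twice the gap's, 0.6 kcal/mol; the 1.3 kcal/mol comes from the spread of the gaps' moves and holds nothing of the error of either level.

This pair's gap moves by 2.4 kcal/mol, beyond the 1.3 kcal/mol that eight of ten keep; the order of the two is too close to call at B3LYP/def2-SVP and called at B3LYP-D3(BJ)/def2-SVP, with the pentafluorophenyl member the lower.

How often such an estimate holds was counted on some computed cases of the class; for further cases it may hold less often.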